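`C[C:1](O)=[O:9].N[CH:4]=[CH2:7]`

Four bonds to sort out by label, C1-C7, O9-C4, C4-C7 and C1-O9, in `C[C:1](O)=[O:9].N[CH:4]=[CH2:7]>>C[C@@:1]1(O)[O:9][C@H:4](N)[CH2:7]1`. A carbon-carbon bond forms, a carbon-oxygen bond forms, a carbon-carbon double bond becomes a single bond and a carbon-oxygen double bond becomes a single bond: this pattern the step shares with the other members of its class, steps that start from two molecules, all from a public data set, all recomputed alike. For the class it counts which bonds change and which of them share an atom, nothing else in the molecules; no member has more than 10 non-hydrogen atoms. One partner is acetic acid: C1 is its carboxyl carbon, bearing a methyl group and a hydroxyl group, and O9 is the carbonyl oxygen doubly bonded to it. The other partner is vinylamine, a two-carbon alkene. C4 is the alkene carbon that carries the amino group and one hydrogen, and C7 is the methylene end, with two hydrogens. Neither partner has a ring or a formal charge as drawn. C1-C7 forms, joining the carboxyl carbon to the methylene end. O9-C4 forms, joining the carbonyl oxygen to the amino-bearing carbon. C1-O9 drops to a single bond, and C4-C7 drops to a single bond. What is new in the product is a four-membered ring, an oxetane, made of C1, O9, C4 and C7. In it C1 bears the methyl and hydroxyl groups, C4 the amino group and a hydrogen, and C7 two hydrogens. C1 and C4 are stereocentres as drawn. The geometries come from B3LYP-D3(BJ)/def2-SVP; the barriers, electronic energies in the gas phase, count from the separated molecules. The barrier of this step: 44.2 kcal/mol at B3LYP/def2-SVP; 39.2 kcal/mol at B3LYP-D3(BJ)/def2-SVP; the move, -5.0 kcal/mol. Its class, 193 steps computed alike, has a median of -5.7 kcal/mol for that change, with eight of ten from -7.1 kcal/mol to -4.8 kcal/mol: this step lies inside that span. What carries over to a next step computed alike is the barrier at B3LYP/def2-SVP plus the class's median, with an allowance of 1.4 kcal/mol, as an estimate of the barrier at B3LYP-D3(BJ)/def2-SVP: in the class itself that held for eight of ten or more of the steps. Taken as it is, this step's barrier at B3LYP/def2-SVP misses the one at B3LYP-D3(BJ)/def2-SVP by 5.0 kcal/mol; the class's median added gives a sum of 38.5 kcal/mol, 0.7 kcal/mol away: within the allowance. This step belongs to the 193 steps counted.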